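I begin with what the forecaster had in hand: two structures, the bonds that change, the level and the medium. It had no number of the calculation. The step as drawn is `CC(=O)[CH:3]=[N+:6]=[N-:8].COC(=O)C[C:1](C)=[CH2:7]>>COC(=O)C[C@:1]1(C)[N:8]=[N:6][C@H:3](C(C)=O)[CH2:7]1`. As drawn, from left to right, this step is a 1,3-dipolar cycloaddition of a diazo compound to an alkene. Partner A is `CC(=O)[CH:3]=[N+:6]=[N-:8]`, which bears C3, N6 and N8, and partner B is `[CH2:7]=[C:1](C)CC(=O)OC`, which bears C1 and C7.

I read the drawing before anything else. C3 carries an acetyl group and one hydrogen, and it is bonded to N6. N6 is bonded to N8, the end of the chain. C7 is a methylene end, double-bonded to C1. C1 carries a methyl group and a methylene arm that ends in the ester group. Two bonds form: C3-C7 and N8-C1. The drawn product holds a ring of five atoms: C1, N8, N6, C3 and C7. C3-N6 drops to a single bond, and so does C7-C1.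

Now I follow the forecaster from these structures. The forecaster reasoned that the acetyl group would draw density away from C3. It reasoned that this would raise the barrier, since that density must be donated. The forecaster expected the two groups on C1 to add a further cost. So the barrier should carry two costs.

Then the lengths. The forecaster reasoned that C3-C7 would be well advanced at the transition state. It expected N8-C1 to lag, since the nitrogen end should be the weaker bond-former. It pictured the transition state as central, near the middle of the path.

I now have a list to check: the barrier, the two lengths, the look of the transition state. I take the list one item at a time.

The calculation comes next, and I settle the path before any geometry. The path runs in one stage. At the transition state the reacting atoms form a ring of five atoms. The arrangement there is s-cis: the non-reacting carbonyl group on C3 has its oxygen on the same side of its bond to C3 as the double bond C3-N6.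

I go to C3-C7. The ring closes with C3-C7 at 1.54 Å at the product end of the path. The saddle point then has C3-C7 at 2.22 Å at the transition state. The forecast of 2.22 Å for C3-C7 turned out exactly right, which counts as a hit.

Now the nitrogen side. The finished ring holds N8-C1 at 1.50 Å at the product end of the path. In the optimised saddle point I find N8-C1 at 2.20 Å at the transition state. The forecast of 2.55 Å for N8-C1 turned out 0.35 Å too long.

Lengths are one view of the saddle point. Bond orders are the next view. By bond order is meant the Wiberg bond order in the IAO basis, by charge the IAO charge, at B3LYP-D3(BJ)/def2-SVP. The three bonds of the old frame stand at a C3-N6 bond order of 1.22 at the transition state, a C7-C1 bond order of 1.52 and an N6-N8 bond order of 2.28. I turn to the two new bonds. The bond order of C3-C7 at the transition state, 0.37, and that of N8-C1, 0.32, are about the same. How far have they come? C3-C7 has covered 37% of the way to its product bond order at the transition state, and N8-C1 has covered 34% of the way to its product bond order. The two forming bonds have made 36% of their change in bond order on average. The blind forecast that the transition state would be central does not hold: this is an early transition state.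

That leaves the energy, the last item on my list. Energies are given in electronic energy at ωB97M-V/def2-TZVP//B3LYP-D3(BJ)/def2-SVP in the gas phase and a barrier is counted from the complex of the two partners, unless something else is named. I start with the price of bending each molecule. The electronic distortion energy of partner A at B3LYP-D3(BJ)/def2-SVP in the gas phase, 24.9 kcal/mol, is larger than that of partner B, 10.2 kcal/mol. Against that cost stands an electronic interaction energy of -21.6 kcal/mol between the two distorted partners at the transition state at B3LYP-D3(BJ)/def2-SVP in the gas phase. I step across the whole path next, and the calculation has a -26.6 kcal/mol reaction energy at ωB97M-V/def2-TZVP//B3LYP-D3(BJ)/def2-SVP in the gas phase, in electronic energy, between the minima at the two ends of the path. One figure for the climb is a barrier of 13.4 kcal/mol at B3LYP-D3(BJ)/def2-SVP in the gas phase, in electronic energy, above the separated molecules. The figure I came for is a barrier of 24.4 kcal/mol at ωB97M-V/def2-TZVP//B3LYP-D3(BJ)/def2-SVP in the gas phase, in electronic energy, above the complex of the two partners. The blind forecast of 19.5 kcal/mol for the barrier in electronic energy above the complex of the two partners at ωB97M-V/def2-TZVP//B3LYP-D3(BJ)/def2-SVP in the gas phase turned out 4.9 kcal/mol too low.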